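Notes for later, one saddle point and its many numbers. The drawing first: `COC(=O)[c:8]1nc[cH:5][n:3][n:6]1.C1CC1[C:7]#[CH:1]>>COC(=O)[c:8]1nc[cH:5][cH:1][c:7]1C1CC1.[N:3]#[N:6]`. The left-hand ring has six members, three of them nitrogen. The ester group sits on C8, whose ring neighbours are N6 and the third ring nitrogen. C5 carries a hydrogen and is bonded to N3. On the other partner, the cyclopropyl group sits on C7 and a hydrogen sits on C1. Reading across the arrow, C8-C7 and C5-C1 form, and C8-N6 and N3-C5 break. N3 and N6 leave the ring as dinitrogen. The product ring has six members, one of them nitrogen.

As drawn, from left to right, this step is a Diels-Alder reaction of a triazine or pyridazine with an alkyne in which dinitrogen leaves in the same kinetic step. From the saddle point the path followed at this level leads down to the aromatic ring and N2 and passes the bicyclic adduct's geometry without stopping at a minimum.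

Now the questions to keep apart. How high is the barrier of this step? What becomes of that number as the kind of energy changes? And where does the count begin?

What follows is electronic energy at ωB97M-V/def2-TZVP on geometries from B3LYP-D3(BJ)/def2-SVP in the gas phase wherever nothing else is named, with each barrier counted from the separated molecules. For the starting number, the calculation gives a barrier in electronic energy above the separated molecules at ωB97M-V/def2-TZVP//B3LYP-D3(BJ)/def2-SVP in the gas phase that comes to 20.8 kcal/mol.

Now go through the kinds of energy one at a time. Zero-point energy is the vibrational energy that a molecule retains in its lowest vibrational state. With that term included, the saddle point stands at a barrier in electronic energy with zero-point energy above the separated molecules at ωB97M-V/def2-TZVP//B3LYP-D3(BJ)/def2-SVP in the gas phase that comes to 21.6 kcal/mol. Enthalpy is the next kind, and here the step has a barrier in enthalpy above the separated molecules at ωB97M-V/def2-TZVP//B3LYP-D3(BJ)/def2-SVP in the gas phase that comes to 21.0 kcal/mol. Then comes free energy, with a barrier in free energy (harmonic, 1 atm) above the separated molecules at ωB97M-V/def2-TZVP//B3LYP-D3(BJ)/def2-SVP in the gas phase that comes to 35.5 kcal/mol. Next is the treatment of low modes, which gives a barrier in free energy (low modes after Grimme, 1 atm) above the separated molecules at ωB97M-V/def2-TZVP//B3LYP-D3(BJ)/def2-SVP in the gas phase that comes to 35.6 kcal/mol. The standard state is the last setting to change, and it gives a barrier in free energy (harmonic, 1 M) above the separated molecules at ωB97M-V/def2-TZVP//B3LYP-D3(BJ)/def2-SVP in the gas phase that comes to 33.6 kcal/mol. With the low modes treated after Grimme as well, the step has a barrier in free energy (low modes after Grimme, 1 M) above the separated molecules at ωB97M-V/def2-TZVP//B3LYP-D3(BJ)/def2-SVP in the gas phase that comes to 33.7 kcal/mol.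

All of these start from the separated molecules. The two partners also form a complex, and that is a second starting point. From there the calculation finds a barrier in electronic energy above the complex of the two partners at ωB97M-V/def2-TZVP//B3LYP-D3(BJ)/def2-SVP in the gas phase that comes to 26.6 kcal/mol. In free energy, the same starting point carries a barrier in free energy (harmonic, 1 atm) above the complex of the two partners at ωB97M-V/def2-TZVP//B3LYP-D3(BJ)/def2-SVP in the gas phase that comes to 30.7 kcal/mol.

How far apart do the two zeros lie? Counted from the complex of the two partners the barrier in electronic energy at B3LYP-D3(BJ)/def2-SVP in the gas phase is 7.7 kcal/mol higher than counted from the separated molecules. The depth of the complex is no sharp number here: in a double-zeta basis close partners borrow each other's basis functions, and that lowers both the complex and the transition state by a few kcal/mol against the separated molecules.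

Last, where the step leads. The step has a -96.6 kcal/mol reaction energy in electronic energy between the minima at the two ends of the path at B3LYP-D3(BJ)/def2-SVP in the gas phase. The path shows a -99.1 kcal/mol reaction energy in electronic energy between the minima at the two ends of the path at ωB97M-V/def2-TZVP//B3LYP-D3(BJ)/def2-SVP in the gas phase.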